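In `[F:6][C:7][F:9].CCC(=O)C(C)(C)[C:1]#[CH:5]>>CCC(=O)C(C)(C)[C:1]1=[CH:5][C:7]1([F:6])[F:9]`, the bonds to make are C7-C5 and C7-C1, and no drawn bond breaks outright. The step drawn here, read from left to right, is an addition of a singlet carbene to an alkyne (a cyclopropene forms). Partners, for my own later reference. The carbene is difluorocarbene: C7 carries F6 and F9 and has no third partner. The other molecule is a terminal alkyne, and its two triple-bonded carbons are unlike: C5 bears a hydrogen, while C1 is attached to a carbon with two methyl groups. That carbon is bonded in turn to the carbonyl carbon of an ethyl ketone, which puts one carbon between C1 and the carbonyl carbon. In the product, C1-C5 is drawn as a double bond, and C7 is bonded to both C1 and C5, closing a three-membered ring of C1, C5 and C7. C7 is the ring carbon with four single bonds, to C1, C5, F6 and F9. The ring hydrogen is on C5, and C1 bears the chain with the two methyl groups and the ketone. Barriers are told in electronic energy, at B3LYP-D3(BJ)/def2-SVP; every barrier is taken from the separated molecules; the geometries are those optimised in the gas phase, and a solvent model enters by single-point energies on them. For this step the calculation gives a barrier of 3.8 kcal/mol in the gas phase and of 4.4 kcal/mol in a conductor-like polarizable continuum model of toluene: a change of +0.6 kcal/mol. In the class as counted, 112 steps, the median shift of the barrier is +0.8 kcal/mol; eight of ten lie between +0.5 kcal/mol and +1.0 kcal/mol; this step, itself counted, lies within that span. As for a further step of this class, to get the barrier in the conductor-like model of toluene, add 0.8 kcal/mol to the one in the gas phase; the margin that goes with the estimate is 0.3 kcal/mol, the span's greatest distance from the median; no error of a continuum model is in that margin, only the spread of the shift. For the step at hand, 3.8 kcal/mol plus 0.8 kcal/mol gives 4.6 kcal/mol; the calculation in the conductor-like model of toluene gives 4.4 kcal/mol, so that 0.2 kcal/mol lies between the two, inside the margin; with nothing added the gap would be 0.6 kcal/mol. On the same geometries the more reliable ωB97M-V/def2-TZVP gives this step a gas-phase barrier of 11.3 kcal/mol.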